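Let's open with the frontier orbital energies, and for those you need the two molecules on the board: `COC[S-:3].CC(C)[S:7][S:5]C>>COC[S:3][S:5]C.CC(C)[S-:7]`. Here partner A is `COC[S-:3]`, which bears S3, and partner B is `C[S:5][S:7]C(C)C`, which bears S5 and S7. Where do the orbitals that matter lie? The calculation places the HOMO of partner A at -5.1 eV at B3LYP-D3(BJ)/ma-def2-SVP (with p functions on hydrogen) and the LUMO of partner B at -0.9 eV at B3LYP-D3(BJ)/ma-def2-SVP (with p functions on hydrogen), while the other pair consists of the HOMO of partner B at -6.7 eV at B3LYP-D3(BJ)/ma-def2-SVP (with p functions on hydrogen) and the LUMO of partner A at 0.5 eV at B3LYP-D3(BJ)/ma-def2-SVP (with p functions on hydrogen). Which filled orbital lies closest to which empty one? The gap from the HOMO of partner B to the LUMO of partner A at B3LYP-D3(BJ)/ma-def2-SVP (with p functions on hydrogen), 7.1 eV, is larger than the gap from the HOMO of partner A to the LUMO of partner B at B3LYP-D3(BJ)/ma-def2-SVP (with p functions on hydrogen), 4.2 eV.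

Now read the drawing with me. S3 carries the formal negative charge, and it sits on a methylene group that also bears a methoxy group. In the other molecule, S5 carries a methyl group and S7 carries an isopropyl group. Which bonds change? S3-S5 forms and S5-S7 breaks, and S5 stands in both of them. The sulfur with the methyl group is the one attacked, and S7 leaves with its isopropyl group. As drawn, from left to right, this step is a thiol-disulfide exchange, in which a thiolate attacks one sulfur of a disulfide and the other sulfur leaves as a thiolate. This calculation treats one thiolate anion and one disulfide in a continuum model of the solvent, with no explicit solvent molecule and with no thiol or added base.

That leaves you several open questions. What does the saddle point look like? How far has each bond moved there, how much charge has travelled, and what does the whole thing cost?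

Take the geometry to begin with. The optimised structure has lengths of 2.42 Å for S3-S5 and 2.61 Å for S5-S7 at the transition state, with an angle S3-S5-S7 of 176° at the transition state. And the bonds at the two ends? You find S5-S7 at 2.09 Å at the reactant end of the path and S3-S5 at 2.10 Å at the product end of the path.

How far has each bond come? One convention is needed here: bond orders are Wiberg bond orders in the IAO basis and charges are IAO charges, at B3LYP-D3(BJ)/ma-def2-SVP (with p functions on hydrogen). The saddle point has S3-S5 with a bond order of 0.57 at the transition state and S5-S7 with a bond order of 0.41. In terms of progress, S3-S5 has covered 57% of the way to its product bond order, and S5-S7 has covered 60% of the way to its product bond order. Where between the two ends does that place the structure? This is a central transition state, with a synchronicity of 0.98 at the transition state.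

Which partner gives electrons? Look at the attacking sulfur, where you read a charge of -0.87 e on S3 at the reactant end of the path beside a charge of -0.36 e on S3 at the transition state. The leaving sulfur shows a charge of -0.05 e on S7 at the reactant end of the path beside a charge of -0.53 e on S7 at the transition state. Over the whole partner, partner A has given up 0.60 e of charge at the transition state.

How high is the climb? One word on the energies comes first: unless the sentence names something else, read every energy as electronic energy at M06-2X/def2-TZVP on geometries from B3LYP-D3(BJ)/ma-def2-SVP (with p functions on hydrogen) in a conductor-like polarizable continuum model of water and every barrier as measured from the complex of the two partners; the geometries were optimised in that medium too. The calculation gives a barrier of 14.1 kcal/mol above the complex of the two partners, in electronic energy at M06-2X/def2-TZVP//B3LYP-D3(BJ)/ma-def2-SVP (with p functions on hydrogen) in a conductor-like polarizable continuum model of water.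

And what does it cost to bend each partner into shape? Counted from the separated molecules, the 0.3 kcal/mol of electronic energy to distort partner A, the 24.5 kcal/mol of electronic energy to distort partner B and the electronic interaction energy of -21.0 kcal/mol between them add up to the barrier of 3.8 kcal/mol in electronic energy above the separated molecules at B3LYP-D3(BJ)/ma-def2-SVP (with p functions on hydrogen) in a conductor-like polarizable continuum model of water.

Where does the step end? The path closes with a 4.3 kcal/mol reaction energy between the minima at the two ends of the path, in electronic energy at M06-2X/def2-TZVP//B3LYP-D3(BJ)/ma-def2-SVP (with p functions on hydrogen) in a conductor-like polarizable continuum model of water.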